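`[CH2:2]=[O+:9][O-:7].CO[C:3]1=[CH:8]CCC1=O>>CO[C@@:3]12C(=O)CC[C@@H:8]1[O:7][O:9][CH2:2]2`

`[CH2:2]=[O+:9][O-:7].C[C:3]1=[CH:8]CCC1=O>>C[C@:3]12C(=O)CC[C@H:8]1[O:7][O:9][CH2:2]2`

The two reactions shown share their class: either one, taken from left to right as drawn, is a 1,3-dipolar cycloaddition of a carbonyl oxide to an alkene.

Both members hold the same carbonyl oxide on the left-hand side: C2 is doubly bonded to O9, O9 carries a positive formal charge, and O7, singly bonded to O9, carries a negative one. Beside it stands a ketone with a five-membered ring and one double bond in that ring. In this ketone the double bond joins C3 and C8, and C3 is attached to the carbonyl carbon. The right-hand side of each member is one molecule with two fused five-membered rings: the ketone ring and a new ring holding two neighbouring oxygen atoms. Two bonds form in both members, C2-C3 and O7-C8. C2-O9 and C3-C8 each drop to a single bond, the formal charges on O9 and O7 are gone, and every pair of atoms bonded on the left-hand side is still bonded on the right. The new ring runs through C2, C3, C8, O7 and O9. The one changed group sits on C3: a methoxy group, attached through its oxygen, in the methoxy member, and a methyl group in the methyl member. It therefore stands on an atom whose bonds change, on both sides: on the left C3 is an alkene carbon, and on the right it bears the group, C2, C8 and the carbonyl carbon. The group is next to C8, with C3 between them.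

The four reaction energies are computed at B3LYP-D3(BJ)/def2-SVP for the gas phase; lower means further towards the negative; at 1.0 kcal/mol or less apart, two reaction energies are too close to call; both reaction energies are defined alike: the difference between the separate, relaxed molecules of the two sides, with the left-hand side subtracted; the structures of reactants and products were optimised once, at B3LYP-D3(BJ)/def2-SVP, and their harmonic frequencies come from that level too; each free energy is that of ideal gases at 1 atm and 298.15 K; both reactions join two molecules into one; the entropy lost with the free motion of two molecules enters only the free energy, with a plus sign. In electronic energy the reaction energy of the methoxy member is -59.0 kcal/mol and that of the methyl member -62.4 kcal/mol, so that the methyl member lies 3.4 kcal/mol lower. For the reaction energy in free energy the calculation returns -41.4 kcal/mol for the methoxy member and -44.0 kcal/mol for the methyl member; the difference comes to 2.6 kcal/mol, and the lower value belongs to the methyl member. The difference, the methyl member's reaction energy less the methoxy member's, is itself a reaction energy: that of a formal exchange, the methyl member's reaction run forwards and the methoxy member's run backwards. From electronic energy to free energy, +17.6 kcal/mol is the shift of the methoxy member's reaction energy and +18.4 kcal/mol that of the methyl member's: the difference goes from -3.4 kcal/mol to -2.6 kcal/mol, a change of 0.8 kcal/mol. From 175 reactions of this class 196 pairs were formed and counted: a reaction energy shifts by 17.9 kcal/mol in the median, a difference by 0.4 kcal/mol (sizes only); eight in ten differences change by 0.8 kcal/mol at most; a lower member can be named in electronic energy in 136 pairs: in free energy the same member is lower in 121, the other in none, and the call is too close in 15; this pair is one of the pairs counted for the class. In the case of one more pair from this class, carry the difference in electronic energy over unchanged; eight times out of ten the difference in free energy lies within 0.8 kcal/mol of that; the ranking is kept in 121 of 136 ranked pairs; single reaction energies are shifted at least twice as much, 17.9 kcal/mol against 0.4 kcal/mol in the median; whether the harmonic treatment is right in itself, these counts do not say. In this pair the difference changes by 0.8 kcal/mol, within the rule's 0.8 kcal/mol; the methyl member stays the lower member, in electronic energy and in free energy.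

How often such an estimate holds was counted on some computed cases of the class; for further cases it may hold less often.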